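`c1cc([C@@H:7]2[N:9]=[CH:4][CH2:8]2)co1`

Note to self: read the drawing before anything else. Around the reacting atoms there is a furan ring on C7 and otherwise only hydrogens. The step as drawn: `c1cc([C@@H:7]2[N:9]=[CH:4][CH2:8]2)co1>>c1cc(/[CH:7]=[N:9]\[CH:4]=[CH2:8])co1`.

The left side holds a four-membered ring. Going round it, C7 carries the furan ring and one hydrogen and is bonded to N9 and C8; N9 is double-bonded to C4; C4 carries one hydrogen and is bonded to C8, a methylene carbon. The furan ring is attached through a carbon one atom removed from its ring oxygen. The right side is an open chain: the furan ring on C7, C7 double-bonded to N9, N9 singly bonded to C4, and C4 double-bonded to C8, now a methylene end.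

So the bookkeeping is this. C8-C7 breaks. C8-C4 rises to a double bond, N9-C7 rises to a double bond, and C4-N9 drops to a single bond.

As drawn, from left to right, this step is a four-electron ring opening of a 1-azetine.

One convention for these notes: the bond orders are of Wiberg's kind, in the IAO basis and the charges are IAO charges, at B3LYP-D3(BJ)/def2-SVP.

Open questions. How long is C8-C7 at the saddle point, and how far has it come? Which of C8-C4 and N9-C7 has gone further? Does charge move between the two carbons that part? Where does the transition state lie between the two ends?

Start with the breaking bond. The optimised structures have C8-C7 at 1.57 Å at the reactant end of the path and C8-C7 at 2.16 Å at the transition state, with a bond order of 0.53 for C8-C7. In terms of progress, C8-C7 stands at 47% of its change in bond order.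

Now the two bonds drawn double on the right. Here the calculation has a bond order of 1.32 for C8-C4 and a bond order of 1.28 for N9-C7. The bond drawn double on the left shows a bond order of 1.62 for C4-N9.

On the two parting carbons, the charges are -0.29 e on C8 at the reactant end of the path and -0.35 e on C8 at the transition state. The partner carbon carries 0.01 e on C7 at the reactant end of the path and 0.05 e on C7 at the transition state.

As for the location, this is a central transition state. The path has a single stage.

Now the energies: energies are given in free energy (harmonic, 1 atm) at ωB97M-V/def2-TZVP//B3LYP-D3(BJ)/def2-SVP in the gas phase, unless something else is named, and a barrier is counted from the reactant at its lowest located minimum. How high is the climb? It comes out as a 37.5 kcal/mol barrier in free energy (harmonic, 1 atm) above the reactant at its lowest located minimum at ωB97M-V/def2-TZVP//B3LYP-D3(BJ)/def2-SVP in the gas phase. And where does the step end? The calculation closes it with a reaction energy of -5.6 kcal/mol in free energy (harmonic, 1 atm) between the separate, relaxed molecules of the two sides at ωB97M-V/def2-TZVP//B3LYP-D3(BJ)/def2-SVP in the gas phase.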